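The ring in which the bonds change holds six atoms at the saddle point of `CS[C:5]([CH2:1][CH2:4][CH:2]=[CH2:9])=[CH2:8]>>CS[C:5](=[CH2:1])[CH2:8][CH2:9][CH:2]=[CH2:4]`, and the calculation finds it a boat. Carbons C8, C5, C1, C4, C2 and C9 make up that ring, in this sequence around it.

Now read the reactant as drawn. It is an open chain of those six carbons. C8 is a methylene end, doubly bonded to C5. C5 carries the methylthio group and is joined to C1. C1 and C4 are two methylene carbons linked by a single bond, and C4 is joined to C2. C2 is doubly bonded to C9, the other methylene end.

Which bonds have to change to reach the product? The two methylene ends, C8 and C9, become neighbours: C9-C8 forms. The central bond of the chain gives way: C4-C1 breaks. One bond forms, one breaks, and four others change their order. In the same step, C2-C4 rises to a double bond and C1-C5 rises to a double bond. C9-C2 drops to a single bond and C5-C8 drops to a single bond.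

The product can now be read from the sulfur side. C5 still carries the methylthio group, is doubly bonded to C1 and is singly bonded to C8. C8 is joined to C9, C9 to C2, and C2 is doubly bonded to C4. Without the labels, the two sides are one and the same compound. C1 and C8 have traded places, and so have C4 and C9, whereas C5 and C2 keep theirs. No hydrogen moves, and the methylthio group takes part in no bond change.

How high is the pass between these two identical structures?

Each number in a solvent rests on single points at the gas-phase geometries, in electronic energy at B3LYP-D3(BJ)/def2-SVP, and is set against the gas phase; the barrier is counted from the minimum at the reactant end of the path; up to 0.5 kcal/mol counts as about the same. For this step the calculation gives a barrier of 37.1 kcal/mol in the gas phase. Acetonitrile lowers the barrier by 0.3 kcal/mol in the conductor-like model and lowers it by 0.4 kcal/mol in SMD: both count as about the same as in the gas phase. Toluene lowers the barrier by 0.1 kcal/mol in the conductor-like model and lowers it by 0.1 kcal/mol in SMD: both count as about the same as in the gas phase. Acetonitrile and toluene leave the barrier about where the other does, 0.2 kcal/mol apart, both in the conductor-like model. By charge is meant the IAO charge. The labelled atoms are the six chain carbons C1, C2, C4, C5, C8 and C9 as drawn, and at them C9-C8 forms, C4-C1 breaks, C2-C4 rises to a double bond, C1-C5 rises to a double bond, C9-C2 drops to a single bond and C5-C8 drops to a single bond. The labelled atoms bear about as much charge, whatever its sign, at the transition state as at the reactant end of the path. Of every 100 steps computed alike whose labelled atoms bear about as much charge, signs aside, at the transition state, acetonitrile in the conductor-like model lowers the barrier in 51, leaves it about the same in 33 and raises it in 16: this step is one of the 33 with about the same barrier; in SMD acetonitrile leaves this step's barrier about the same.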